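Which bonds have to be made and which lost in the step `CC(=O)[C:8]#[N+:6][N-:1]C.C1C[C:9](=[O:2])C1>>CC(=O)[C:8]1=[N:6][N:1](C)[C:9]2(CCC2)[O:2]1`, and what stands at the reacting atoms?

As drawn, from left to right, this step is a 1,3-dipolar cycloaddition of a nitrile imine to a carbonyl group.

Two bonds have to be made: C8-O2 and N1-C9. No bond is lost whole: O2-C9 drops to a single bond, and C8-N6, drawn triple on the left, is drawn double on the right. On the left stand two molecules. One, `C[N-:1][N+:6]#[C:8]C(C)=O`, is a chain of C8, N6 and N1 with a formal positive charge on N6 and a formal negative charge on N1; C8 carries an acetyl group and N1 a methyl group. The other, `[O:2]=[C:9]1CCC1`, is cyclobutanone: C9 is its carbonyl carbon, a member of a four-membered ring of carbons, and O2 is its carbonyl oxygen. On the right stands one molecule, `CC(=O)[C:8]1=[N:6][N:1](C)[C:9]2(CCC2)[O:2]1`, with no formal charges. Its new five-membered ring runs O2, C8, N6, N1, C9 and back to O2. C9 is the one atom shared by this ring and the four-membered ring, a spiro centre, and its four neighbours are O2, N1 and two methylene carbons.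

Reaction energies are differences between the separate, relaxed molecules of the two sides; the geometries come from B3LYP-D3(BJ)/def2-SVP and stay the same at both levels; the energies are electronic, in the gas phase. For this step the calculation gives a reaction energy of -41.8 kcal/mol at B3LYP/def2-SVP and of -49.0 kcal/mol at B3LYP-D3(BJ)/def2-SVP: the reaction energy shifts by -7.2 kcal/mol. Over 67 counted steps of this class, shifts run from -8.0 kcal/mol to -4.3 kcal/mol in eight cases of ten, with a median of -6.0 kcal/mol; this step is among those counted and lies inside that span. On a further step of the class, the estimate of the reaction energy at B3LYP-D3(BJ)/def2-SVP is the value at B3LYP/def2-SVP less 6.0 kcal/mol; the margin is 2.0 kcal/mol, that span's farthest reach from its median; such a margin covers the move from one level to the other and says nothing of the error left at the second. Worked on this step, -41.8 kcal/mol less 6.0 kcal/mol makes -47.8 kcal/mol; the calculation at B3LYP-D3(BJ)/def2-SVP has -49.0 kcal/mol, 1.2 kcal/mol away, inside the margin.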